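Let us put the step up on the board: `c1ncccc1C(=O)N(C[CH:1]=[CH2:7])c1[c:4]cc(cc1N1CCN(CC1)c1nccnc1)Br>>c1(C(N2C[CH:1][CH2:7][c:4]3cc(cc(c23)N2CCN(CC2)c2cnccn2)Br)=O)cnccc1`. We read off the groups around the reacting atoms. C4 is an aryl carbon with an unpaired electron, and its ring neighbour carries the amide nitrogen. The next ring carbon around carries a piperazine nitrogen. Bromine sits two atoms around from C4 on the other side. The amide nitrogen also holds the allyl group: a methylene, then C1, then the terminal carbon C7, with a double bond between C1 and C7. We have one bond to make, C7-C4, and C7-C1 becomes a single bond. In the product the unpaired electron sits on C1.

As drawn, the step is a six-membered ring closure by an aryl radical on an allyl group.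

The forecaster reasoned that the aryl radical is very reactive and that the new bond is strong. From this one would expect an early transition state with a long forming bond and a small change in the alkene. The forecaster thought the short tether must curl for C4 to reach C7, and it expected this to add some cost to the barrier. It also expected ring constraints to tighten the forming bond somewhat.

Now we draw the transition state and ask how long the two bonds are. The optimised structure shows a C7-C4 length of 2.35 Å at the saddle point and C7-C1 measuring 1.34 Å in the transition structure. The forecast of 2.30 Å for C7-C4 is 0.05 Å shorter than the calculated value. For the alkene carbons we write the two outer pictures alongside: C7-C1 measuring 1.32 Å at the start of the path and C7-C1 measuring 1.49 Å at the end of the path. The new bond gets its entry too, with C7-C4 of length 1.51 Å at the path's end.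

What remains is the height of the step. For this, barriers start from the minimum on the reactant side, in gas-phase electronic energy. The source of the energies and coordinates is OrbMol v2 (a neural network potential). The computation returns a barrier of 3.9 kcal/mol. The blind guess of 7.0 kcal/mol for the barrier lies 3.1 kcal/mol over the calculated value. The last entry on our board is a -40.0 kcal/mol reaction energy, between the two end minima. The barrier comes from a single starting conformer. The potential imitates ωB97M-V/def2-TZVPD.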